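Which bonds have to be made and broken in `CC[C:4]#[N+:5][N-:9][C:3](OC)=[O:7]>>CC[c:4]1[n:5][n:9][c:3](OC)[o:7]1`? The step drawn here, read from left to right, is a ring closure of an N-acyl nitrile imine to a 1,3,4-oxadiazole. The ring closes through the carbonyl oxygen of the alkoxycarbonyl group on nitrogen, not through that group's alkoxy oxygen. Start with what you must make: C4-O7 forms, the one new bond of the step. And what must you break? Nothing breaks outright as drawn, so you look at the bonds that change their drawn order. On the left you have an open chain with a formal plus on N5 and a formal minus on N9. C4 is the carbon of the triple bond to N5, and it bears an ethyl group. C3 is the carbonyl carbon: it holds O7 by a double bond, and it carries N9 and a methoxy group. On the right you have a five-membered ring with no formal charges. What becomes of the old multiple bonds? C3-O7 drops to a single bond, N9-C3 rises to a double bond, and C4-N5 goes from triple to double in the ring. Both levels are run on one set of geometries, from B3LYP-D3(BJ)/def2-SVP; by reaction energy is meant the difference between the reactant and the product, each at its lowest located minimum; electronic energies in the gas phase are used throughout. This step's reaction energy is -21.9 kcal/mol at B3LYP-D3(BJ)/def2-SVP and -29.8 kcal/mol at ωB97M-V/def2-TZVP; the shift is -7.9 kcal/mol. Over 134 counted steps of this class, the same change of level shifts the reaction energy by -8.9 kcal/mol in the median, by -9.7 kcal/mol to -8.1 kcal/mol in eight of ten; this step, one of those counted, lies over that span. On a further step of the class, the reaction energy at ωB97M-V/def2-TZVP is estimated as the one at B3LYP-D3(BJ)/def2-SVP less 8.9 kcal/mol, give or take 0.8 kcal/mol, that span's farthest reach from its median; the margin is on the shift between the two levels alone, not on how accurate either level is. Applied to this step, the rule turns -21.9 kcal/mol into -30.8 kcal/mol (less 8.9 kcal/mol), where ωB97M-V/def2-TZVP gives -29.8 kcal/mol, a gap of 1.0 kcal/mol, outside the margin.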